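How high is the barrier when this nitrile oxide adds across bromoquinone, and does that figure stay put when the surroundings change?

Start with the groups on and beside the reacting atoms, and keep the drawn reaction in front of you: `C[C:1]#[N+:4][O-:9].O=C1C=C(Br)C(=O)[CH:5]=[CH:6]1>>C[C:1]1=[N:4][O:9][C@H:6]2C(=O)C=C(Br)C(=O)[C@@H:5]12`. On the left, C1 carries a methyl group and is joined by a triple bond to N4, and N4 is joined by a single bond to O9. N4 bears a formal positive charge and O9 a formal negative one, and O9 has no other neighbour. The two ends of this unit are C1 and O9, with N4 between them.

The other partner is a six-membered ring with two carbonyl carbons, separated on each side by two ring carbons. Those four remaining ring carbons make up two double bonds. One of these is the bond between C5 and C6, and each of these two atoms carries a hydrogen. The other has a bromine on one carbon and a hydrogen on the other. C5 is bonded to the carbonyl carbon whose second ring neighbour bears the bromine. C6 is bonded to the other carbonyl carbon, whose second ring neighbour carries a hydrogen.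

Now read across to the right. C1 is now bonded to C5, and O9 is bonded to C6, so the two ends of the unit have added across the ring double bond that carries no bromine. The double bond with the bromine on it is drawn unchanged, and so are both carbonyl groups. C5 and C6 each keep their hydrogen and are stereocentres in the product. A new ring closes through C1, N4, O9, C6 and C5, and it shares C5 and C6 with the old ring. C1-C5 and O9-C6 form in the same step, and at the saddle point of this step the reacting atoms form a ring of five atoms.

No structure was relaxed in a solvent: each number there rests on single points at the gas-phase geometries and is set against the gas phase; energies are electronic, at B3LYP-D3(BJ)/def2-SVP, the barrier counted from the complex of the two partners; 0.5 kcal/mol or less counts as about the same.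

The calculation gives this step a barrier of 14.5 kcal/mol in the gas phase.

Acetonitrile lowers the barrier by 0.3 kcal/mol in the conductor-like model and lowers it by 0.1 kcal/mol in SMD: both count as about the same as in the gas phase.

Toluene lowers the barrier by 0.2 kcal/mol in the conductor-like model and raises it by 0.4 kcal/mol in SMD: both count as about the same as in the gas phase.

In the conductor-like model the barrier comes out about the same in acetonitrile and in toluene: 0.1 kcal/mol apart.

The charges are IAO charges.

The labelled atoms are C1, N4 and O9 of the unit with the methyl group and C5 and C6 of the quinone ring: C1-C5 and O9-C6 form, C1-N4 drops to a double bond, and C5-C6 drops to a single bond.

The labelled atoms bear about as much charge, whatever its sign, at the transition state as at the reactant end of the path.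

Take 100 steps computed alike whose labelled atoms bear about as much charge, signs aside, at the transition state: acetonitrile in the conductor-like model lowers the barrier in 47 of them, leaves it about the same in 35 and raises it in 18; this step is among the 35 with about the same barrier; in SMD acetonitrile leaves this step's barrier about the same.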